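The structure to read is `CC(=O)n1c2ccc[cH:3][c:8]2[c:6](-[c:10]2[c:2]([CH3:4])nn3[c:7]2[O:1]CC3)[cH:9]1`. The energies and structures stem from OrbMol v2 (a neural network potential).

Begin at the acetyl group at the far end of the drawing. Its carbonyl carbon is bonded to the ring nitrogen of an indole. From that nitrogen, one path enters the benzene ring, a six-membered ring of carbons, and reaches the fusion carbon C8. The carbon carrying H3 sits beside C8 on this benzene ring. The other path from the nitrogen leads to C9, the carbon carrying H9. C8 and C9 both meet at C6, the last stop in the indole. C6 is bonded to C10, which belongs to a pyrazole, a five-membered ring with adjacent nitrogens. On either side of C10 lie C2, which carries the carbon with H4, and C7, which carries O1. From O1, a chain of two methylene groups runs back to a pyrazole nitrogen and closes a second five-membered ring on the pyrazole. The moving part is therefore C10-C6.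

The step is a rotation about the bond between two aromatic rings, by way of the flat form. Around C10-C6, C8 belongs to a fused ring, C9 bears a hydrogen, C2 bears a methyl group and C7 belongs to a fused ring.

The drawing leaves several questions open. How far do the ring planes stand from each other at the two ends, and how far at the saddle point? Which atoms face each other during the passage, and how near do their hydrogens and oxygen come? Does the linking bond or the angle beside it respond? What does the passage cost, and how do the two ends compare?

Take the geometry first. The twist of one ring against the other reads 1° at the saddle point, against about 35° at the start and about 35° at the end. At the saddle point the dihedral angle C2-C10-C6-C8 comes to 179°. At the saddle point C2 faces C9 and C7 faces C8. Where C2 passes C9, H4···H9 closes to 2.22 Å at the transition state. At the transition state, where C7 meets C8, O1···H3 is down to 2.17 Å.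

The potential was trained to match ωB97M-V with def2-TZVPD.

The linking framework comes next. C10-C6 stays at 1.46 Å throughout. The angle C7-C10-C6 moves from 130° through 131° at the saddle point to 130°.

Energies are gas-phase electronic energy, counted from the first minimum.

The passage takes a climb of 1.1 kcal/mol to the saddle point.

The path was followed from a single starting conformer.

The end lies at 0.0 kcal/mol against the start, which counts as level.

Only this passage was computed, not the one that brings C2 past C8.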